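I start with what is drawn. The diene is `CC(=O)O/[CH:9]=[CH:2]\[CH:3]=[CH2:8]`. C9 carries the oxygen of an acetate ester group. C8 is a bare methylene end. C2 and C3 sit between them. The partner is `N#C[C:7]#[CH:4]`, an alkyne. C7 bears the cyano group and C4 bears only a hydrogen.

Two bonds form: C8-C7 forms and C9-C4 forms. C3-C2 rises to a double bond. C8-C3 drops to a single bond, C2-C9 drops to a single bond, and C7-C4 drops from a triple to a double bond. The reacting atoms form a ring of six atoms at the saddle point. The product is `CC(=O)O[C@@H]1C=CCC(C#N)=C1`.

What would one expect without any numbers? The forecaster reasoned that the ester oxygen would push up the filled frontier orbital of the diene. It reasoned that the cyano group would pull down the empty orbital of the alkyne, so that the barrier should be reduced against plain partners. Against that, the forecaster thought alkynes would react less readily than alkenes with the same substituent. It reasoned that the cis arrangement at the ester-bearing double bond would turn the ester inward and should cost energy at the saddle point. For the reaction energy, the forecaster argued that trading two pi bonds for two sigma bonds should release much energy, and that an alkyne should release more than an alkene would.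

Now I need a convention. From here on, energies are given in electronic energy at ωB97M-V/def2-TZVP//B3LYP-D3(BJ)/def2-SVP in the gas phase, unless something else is named, and a barrier is counted from the separated molecules. For this saddle point I commit to a barrier in electronic energy above the separated molecules at ωB97M-V/def2-TZVP//B3LYP-D3(BJ)/def2-SVP in the gas phase that comes to 22.2 kcal/mol. The blind forecast of 18.0 kcal/mol for the barrier in electronic energy above the separated molecules at ωB97M-V/def2-TZVP//B3LYP-D3(BJ)/def2-SVP in the gas phase lies 4.2 kcal/mol under the calculated value. On the other side of the hill lies a -66.6 kcal/mol reaction energy in electronic energy between the separate, relaxed molecules of the two sides at ωB97M-V/def2-TZVP//B3LYP-D3(BJ)/def2-SVP in the gas phase. As to that drop, the blind forecast of -46.0 kcal/mol for the reaction energy in electronic energy between the separate, relaxed molecules of the two sides at ωB97M-V/def2-TZVP//B3LYP-D3(BJ)/def2-SVP in the gas phase lies 20.6 kcal/mol over the calculated value.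

Next, the kind of energy. Zero-point energy is the vibrational energy that a molecule keeps even in its lowest vibrational state. Including it, I get a barrier in electronic energy with zero-point energy above the separated molecules at ωB97M-V/def2-TZVP//B3LYP-D3(BJ)/def2-SVP in the gas phase that comes to 23.2 kcal/mol. The thermal step comes next, with a barrier in enthalpy above the separated molecules at ωB97M-V/def2-TZVP//B3LYP-D3(BJ)/def2-SVP in the gas phase that comes to 22.4 kcal/mol. Then the free energy, where the calculation has a barrier in free energy (harmonic, 1 atm) above the separated molecules at ωB97M-V/def2-TZVP//B3LYP-D3(BJ)/def2-SVP in the gas phase that comes to 35.0 kcal/mol. Treating the low modes differently leaves a barrier in free energy (low modes after Grimme, 1 atm) above the separated molecules at ωB97M-V/def2-TZVP//B3LYP-D3(BJ)/def2-SVP in the gas phase that comes to 35.3 kcal/mol. Changing the standard state as well yields a barrier in free energy (low modes after Grimme, 1 M) above the separated molecules at ωB97M-V/def2-TZVP//B3LYP-D3(BJ)/def2-SVP in the gas phase that comes to 33.4 kcal/mol.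

Now the level of theory. Keeping the structures of the saddle point and of the minima on both sides as B3LYP-D3(BJ)/def2-SVP gave them, the barrier in electronic energy above the separated molecules in the gas phase is 16.7 kcal/mol at B3LYP-D3(BJ)/def2-SVP, 19.3 kcal/mol at B3LYP-D3(BJ)/def2-TZVP, 14.9 kcal/mol at PBE0-D3(BJ)/def2-SVP and 22.2 kcal/mol at ωB97M-V/def2-TZVP. Against the geometry's own level, going from B3LYP-D3(BJ)/def2-SVP to B3LYP-D3(BJ)/def2-TZVP//B3LYP-D3(BJ)/def2-SVP, in electronic energy in the gas phase, raises the barrier, counted from the separated molecules, by 2.6 kcal/mol. With the other functional, going from B3LYP-D3(BJ)/def2-SVP to PBE0-D3(BJ)/def2-SVP//B3LYP-D3(BJ)/def2-SVP, in electronic energy in the gas phase, lowers the barrier, counted from the separated molecules, by 1.8 kcal/mol.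

The medium comes at the end. Going from the gas phase to the SMD (solvation model based on density) continuum model of toluene at B3LYP-D3(BJ)/def2-SVP, in electronic energy, moves the barrier, counted from the separated molecules, by 0.4 kcal/mol, which counts as about the same. Going from the gas phase to the SMD (solvation model based on density) continuum model of acetonitrile at B3LYP-D3(BJ)/def2-SVP, in electronic energy, moves the barrier, counted from the separated molecules, by 0.8 kcal/mol, which counts as about the same.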